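`CC[N+:3](=[CH2:7])[O-:1].COC(=O)OC[C:4]#[CH:6]>>CC[N:3]1[CH2:7][CH:6]=[C:4](COC(=O)OC)[O:1]1`

`CC[N+:3](=[CH2:7])[O-:1].FC[C:4]#[CH:6]>>CC[N:3]1[CH2:7][CH:6]=[C:4](CF)[O:1]1`

As drawn, from left to right, either reaction is a 1,3-dipolar cycloaddition of a nitrone to an alkyne.

The single change between the two structures lies on the methylene carbon of the alkyne: the methoxycarbonyloxy member bears a methoxycarbonyloxy group there, and the fluoro member bears a fluoro group. The nitrone is the same molecule in each member: N3 carries an ethyl group, a formal positive charge and a double bond to the methylene carbon C7, and O1, singly bonded to N3, carries a formal negative charge. The alkyne in each member is terminal, with a triple bond between C4 and C6; C6 bears hydrogen and C4 bears the methylene carbon that holds the changed group. In both reactions two bonds form, C7-C6 and O1-C4. C7-N3 drops to a single bond, and C6-C4 stands as a double bond in the product. The changed group sits on no atom that gains or loses a bond: it is attached to the methylene carbon, and that carbon is next to C4. Each product is a neutral five-membered ring running O1, N3, C7, C6, C4, with the ethyl group on N3 and the substituted methylene carbon on C4.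

No lower barrier is named where the two lie within 1.0 kcal/mol; the two barriers have the same kind of zero: the separated molecules; both kinds of energy rest on the geometries computed at B3LYP-D3(BJ)/def2-SVP, and the harmonic frequencies are computed there too; the numbers compared are barriers at B3LYP-D3(BJ)/def2-SVP in the gas phase; 298.15 K and 1 atm, ideal gas, are the conditions of the free energies; at the saddle point the two molecules move as one: of two molecules' translation and rotation only one molecule's is left, and the free energy counts that loss where the electronic energy does not.

In electronic energy one finds a barrier of 4.0 kcal/mol for the methoxycarbonyloxy member and of 5.3 kcal/mol for the fluoro member, a gap of 1.3 kcal/mol with the methoxycarbonyloxy member as the lower.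

In free energy the calculation gives 18.3 kcal/mol for the methoxycarbonyloxy member and 18.6 kcal/mol for the fluoro member; with 0.3 kcal/mol between the two, the barriers are too close to call.

Going from electronic energy to free energy, the barrier of the methoxycarbonyloxy member moves by +14.3 kcal/mol, that of the fluoro member by +13.3 kcal/mol; the gap, the fluoro member's barrier less the methoxycarbonyloxy member's, goes from +1.3 kcal/mol to +0.3 kcal/mol: a move of 1.0 kcal/mol.

Over 264 counted pairs, made of 272 reactions of this class, the sizes of the moves have these medians: 13.4 kcal/mol for a barrier, 0.5 kcal/mol for a gap; for eight of ten gaps the move is 0.9 kcal/mol or less; counted over the 181 pairs whose gap is called in electronic energy: the same order in free energy in 162, the other order in none, too close to call in 19; this pair is among those counted.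

With a further pair of the class in view, the gap in electronic energy stands for the gap in free energy, give or take 0.9 kcal/mol in eight cases of ten; a barrier by itself moves by 13.4 kcal/mol in the median, at least twice as far as a gap (0.5 kcal/mol); how true the harmonic treatment is lies outside these numbers.

This pair's own move of the gap, 1.0 kcal/mol, lies beyond the 0.9 kcal/mol that covers eight cases of ten; the order of the two is called in electronic energy and too close to call in free energy.

How often such an estimate holds was counted on some computed cases of the class; for further cases it may hold less often.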